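Let us put the structure on the board, `CNC(=O)/[CH:2]=[CH:8]/COC/[CH:7]=[CH:3]/[CH:1]=[CH2:9]`, and begin where the forecaster began. The forecaster thought at once of an intramolecular cycloaddition of diene and dienophile. That much we can read off with it: the diene runs C7, C3, C1, C9, the other alkene is C2-C8, and the methylamide group sits on C2. C8 and C7 are joined by a chain of a methylene, an oxygen and a second methylene. The product is `CNC(=O)[C@H:2]1[CH2:9][CH:1]=[CH:3][C@@H:7]2COC[C@@H:8]21`, where a five-membered ether ring shares an edge with a six-membered carbocycle.

What has to happen is plain from the drawing. C9-C2 forms and C7-C8 forms. C9-C1, C3-C7 and C2-C8 each drop to a single bond, and C1-C3 rises to a double bond.

Now the forecaster's reasoning. The forecaster argued that the amide group would polarise the alkene. It reasoned that the bond to the amide-bearing carbon should lag, and that the bond at the neighbouring carbon should be further on. The forecaster thought that the ether chain would push the same way, since it should bring C7 and C8 close at small cost. So C7-C8 was expected to be distinctly the shorter of the two contacts at the saddle point, and C9-C2 was expected to remain long. For the height of the barrier, the forecaster reasoned that the amide group and the tethering should help, while it thought that the closing ether ring and the unsubstituted diene end would cost something. For the position, the forecaster pictured one bond advanced and the other still long, so it guessed a central transition state.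

We turn to the calculation, and we start with geometry. The shape of the transition state is cis, with the amide carbonyl group s-cis to the reacting double bond beside it, and the structure there has a single imaginary frequency of 453i cm-1. We ask about the free end of the diene. The optimised saddle point has C9-C2 at 2.30 Å at the transition state. On that distance, the forecast of 2.52 Å for C9-C2 came out 0.22 Å too long. Then the tethered end, where we find C7-C8 at 2.18 Å. The forecast of 2.12 Å for C7-C8 came out 0.06 Å too short, which counts as a hit. For scale, at the far end of the path the minimum has C9-C2 at 1.53 Å at the product end of the path and C7-C8 at 1.54 Å.

How are the two stretches shared in the motion over the top? In the computed mode, of the stretching of the two forming bonds in the imaginary mode, C9-C2 makes up 53%.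

Next we want the climb itself, and that needs a convention: barriers are counted from the minimum at the reactant end of the path; unless something else is named they are given in electronic energy, in the gas phase, at ωB97M-V/def2-TZVP//B3LYP-D3(BJ)/def2-SVP. With that fixed, the computed profile shows a barrier in electronic energy above the minimum at the reactant end of the path at ωB97M-V/def2-TZVP//B3LYP-D3(BJ)/def2-SVP in the gas phase that comes to 20.9 kcal/mol. As to this height, the blind forecast of 24.0 kcal/mol for the barrier in electronic energy above the minimum at the reactant end of the path at ωB97M-V/def2-TZVP//B3LYP-D3(BJ)/def2-SVP in the gas phase came out 3.1 kcal/mol too high. Beyond the saddle point the path ends with a -42.1 kcal/mol reaction energy in electronic energy between the minima at the two ends of the path at ωB97M-V/def2-TZVP//B3LYP-D3(BJ)/def2-SVP in the gas phase.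

What remains is how far the bonding has come at the top. A word on the measure: bond orders are Wiberg bond orders in the IAO basis and charges are IAO charges, at B3LYP-D3(BJ)/def2-SVP. For the two new bonds, the bond order of C9-C2 at the transition state, 0.33, and that of C7-C8, 0.37, are about the same. Around the rest of the ring we read a bond order of 1.52 for C9-C1 at the transition state, a bond order of 1.46 for C3-C7 and a bond order of 1.45 for C2-C8. The inner diene bond shows a bond order of 1.39 for C1-C3. The whole set of six gives a synchronicity of 0.95 at the transition state, and along the path the bonds change in one stage. Counting progress, on average the two forming bonds stand at 35% of their change in bond order at the transition state. Where along the path this places the saddle point: the blind forecast that the transition state would be central does not hold: the saddle point is early.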